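Notes on the rearrangements of `C/[CH:4]=[C:6](/C)[C:9]1=[N:1][C:3]1(C)C`. Drawn structure: a three-membered ring of C9, N1 and C3, with a double bond from C9 to N1. C3 is the saturated ring atom and carries two methyl groups. C9 carries the open chain: C6 sits directly on C9 and bears a methyl group, and C6 is double-bonded to C4, which bears a methyl group and a hydrogen.

Both paths break C3-C9, and they part over where the new bond goes. Path 1 is `C/[CH:4]=[C:6](/C)[C:9]1=[N:1][C:3]1(C)C>>C[CH:4]1[C:9]([N:1]=[C:3](C)C)=[C:6]1C`. Here C9-C4 forms and C3-C9 breaks. C6-C4 drops to a single bond, C9-C6 rises to a double bond, C9-N1 drops to a single bond and C3-N1 rises to a double bond. The product `C[C:3](C)=[N:1][C:9]1=[C:6](C)[CH:4]1C` has a three-membered ring of C9, C6 and C4, and N1 sits outside that ring, joined to C9 and double-bonded to C3, which keeps its two methyl groups.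

Path 2 is `C/[CH:4]=[C:6](/C)[C:9]1=N[C:3]1(C)C>>C[CH:4]1[C:6](C)=[C:9]=N[C:3]1(C)C`. Here C3-C4 forms and C3-C9 breaks. C9-C6 rises to a double bond and C6-C4 drops to a single bond. The product `C[C:6]1=[C:9]=N[C:3](C)(C)[CH:4]1C` has a five-membered ring of C3, C4, C6, C9 and the nitrogen, with C9 double-bonded to both C6 and the nitrogen.

The forecaster reasoned that opening C3-C9 would develop positive character at C3, supported by its two methyl groups. It reasoned that the nitrogen lone pair and the conjugated chain on C9 would delocalize the rest. The forecaster pictured the open array folding onto itself, and it thought that C3 could reach C4 with gentle angle distortion. The forecaster argued that the shift in path 1 would have poor orbital alignment. It reasoned that the methyl groups on C3 would give path 1 no help. The forecaster expected that path 2 would have the lower barrier, and it guessed a size for the gap.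

The level is ωB97M-V/def2-TZVP//B3LYP-D3(BJ)/def2-SVP in the gas phase and the energies are given in electronic energy, unless something else is named; a barrier is counted from the minimum at the reactant end of the path. On the order of the two paths, the blind forecast that path 2 would have the lower barrier holds: the barrier in electronic energy above the minimum at the reactant end of the path at ωB97M-V/def2-TZVP//B3LYP-D3(BJ)/def2-SVP in the gas phase on path 1, 73.7 kcal/mol, is higher than that on path 2, 70.6 kcal/mol. The blind forecast of 12.0 kcal/mol for the gap by which path 2 would lie below the other, both barriers taken in electronic energy above the minimum at the reactant end of the path at ωB97M-V/def2-TZVP//B3LYP-D3(BJ)/def2-SVP in the gas phase, came out 8.9 kcal/mol too large.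

Now the saddle points. Bond orders are Wiberg bond orders in the IAO basis and charges are IAO charges, at B3LYP-D3(BJ)/def2-SVP. Path 1 reaches its saddle point with 1.58 Å for C9-C4 and 1.69 Å for C3-C9 at the transition state of path 1. Path 2 reaches its own with 2.32 Å for C3-C4 and 1.66 Å for C3-C9 at the transition state of path 2. In path 2 the reacting atoms form a ring of four atoms at the transition state.

Set side by side, the barrier in electronic energy above the minimum at the reactant end of the path at ωB97M-V/def2-TZVP//B3LYP-D3(BJ)/def2-SVP in the gas phase of path 2 lies 3.1 kcal/mol below that of path 1. Path 2 is favoured over path 1, of the paths computed.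

What differs between the two saddle points? The bond common to both paths is the place to look. C3-C9 at the transition state of path 1, 1.69 Å, and that bond at the transition state of path 2, 1.66 Å, are about the same. Within path 1, at the transition state of path 1, C3-C9 is less advanced than C9-C4. On position along the path, the transition state of path 1 is late, and the transition state of path 2 is central.

Next, the product ends. For these, the reaction energy in electronic energy between the minima at the two ends of the path at ωB97M-V/def2-TZVP//B3LYP-D3(BJ)/def2-SVP in the gas phase on path 2, 39.3 kcal/mol, is higher than that on path 1, 15.8 kcal/mol.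

Path 1 comes to a barrier on path 1 of 71.6 kcal/mol in electronic energy above the minimum at the reactant end of the path at B3LYP-D3(BJ)/def2-SVP in the gas phase. Path 2 comes to a barrier on path 2 of 69.3 kcal/mol in electronic energy above the minimum at the reactant end of the path at B3LYP-D3(BJ)/def2-SVP in the gas phase.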